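`c1coc(-c2cn[c:2]([N:8]=[N+:3]=[N-:6])[n:1]c2)n1>>c1coc(-c2cn[c:2]3[n:8][n:3][n:6][n:1]3c2)n1`

`c1ccc(-c2cn[c:2]([N:8]=[N+:3]=[N-:6])[n:1]c2)cc1>>c1ccc(-c2cn[c:2]3[n:8][n:3][n:6][n:1]3c2)cc1`

One class holds both reactions shown: taken from left to right as drawn, either one is an azide-tetrazole ring closure.

The oxazol-2-yl member and the phenyl member share their reacting end, and one description serves both. Left-hand side: a single molecule, a pyrimidine ring with an open azide chain on C2. C2 sits between N1 and the other ring nitrogen, which carries no label. The chain runs from C2 through N8 and N3 to N6; as drawn, N3 carries a formal plus charge and N6 a formal minus charge. Right-hand side: again a single molecule, with no formal charges. The new bond is N1-N6, and it closes a five-membered tetrazole ring of C2, N8, N3, N6 and N1, which shares C2 and N1 with the six-membered ring. N3-N6, drawn double on the left, and C2-N8, drawn single there, become bonds of the new ring. No bond is gone as drawn.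

The one changed group: oxazol-2-yl in the oxazol-2-yl member, phenyl in the phenyl member. The oxazol-2-yl group is a five-membered ring with one oxygen and one nitrogen, joined through the carbon between them; the phenyl group is a ring of six carbons. On each side of each reaction the group stands on the ring carbon three bonds from C2 and two bonds from N1. It is neither on a reacting atom nor next to one.

Reactants and products keep their gas-phase structures, and the solvent model is applied to these in a single-point calculation; one definition serves both members: right-hand side less left-hand side, taken between the reactant and the product, each at its lowest located minimum; lower means further towards the negative; at 1.0 kcal/mol or less apart, two reaction energies are too close to call; the reaction energies compared are electronic ones, from the single level B3LYP-D3(BJ)/def2-SVP.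

For the reaction energy in the gas phase the calculation returns 6.8 kcal/mol for the oxazol-2-yl member and 6.1 kcal/mol for the phenyl member, 0.7 kcal/mol from each other: no lower member is named.

The oxazol-2-yl member has a reaction energy of 1.1 kcal/mol in a conductor-like polarizable continuum model of acetonitrile, the phenyl member one of 0.0 kcal/mol: a difference of 1.1 kcal/mol, and the phenyl member lies lower.

The difference, the phenyl member's reaction energy less the oxazol-2-yl member's, is itself a reaction energy: that of a formal exchange, the phenyl member's reaction run forwards and the oxazol-2-yl member's run backwards.

On going from the gas phase to the conductor-like model of acetonitrile the reaction energy of the oxazol-2-yl member shifts by -5.7 kcal/mol, the one of the phenyl member by -6.1 kcal/mol; with its sign, the difference is -0.7 kcal/mol before and -1.1 kcal/mol after the change, 0.4 kcal/mol apart.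

In this class, where 217 pairs of 176 reactions are counted, signs aside, the median is 5.8 kcal/mol for a reaction energy's shift and 0.4 kcal/mol for a difference's change, and 0.7 kcal/mol bounds the change in eight pairs out of ten; a lower member can be named in the gas phase in 57 pairs: in the conductor-like model of acetonitrile the same member is lower in 43, the other in none, and the call is too close in 14; this pair is one of the pairs counted for the class.

For a pair of the class that was not counted, the difference in the conductor-like model of acetonitrile can be put equal to the one in the gas phase, a rule that is off by 0.7 kcal/mol or less eight times out of ten; the lower member stays the lower in 43 of 57 pairs that can be ranked; single reaction energies are shifted at least twice as much, 5.8 kcal/mol against 0.4 kcal/mol in the median; the counts compare one setting with the other and give no verdict on the continuum model.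

Carried over unchanged, this pair's difference would be off by 0.4 kcal/mol, within the 0.7 kcal/mol allowed; the call is too close in the gas phase; in the conductor-like model of acetonitrile the lower reaction energy belongs to the phenyl member.

How often such an estimate holds was counted on some computed cases of the class; for further cases it may hold less often.

B3LYP-D3(BJ)/def2-SVP puts the gas-phase reaction energies too high: on the same geometries ωB97M-V/def2-TZVP gives +1.5 kcal/mol for the oxazol-2-yl member and +0.7 kcal/mol for the phenyl member. In acetonitrile that makes -4.2 kcal/mol for the oxazol-2-yl member, which is downhill, not uphill.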